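`C[C@@:5]12CC[C@@H:1]([N:6]=[N:9]1)[N:8]=[N:3]2>>C[C:5]1=[N:9][N:6]=[CH:1]CC1.[N:8]#[N:3]`

`COB(OC)[C@@H]1C[C@@:5]2(C)[N:9]=[N:6][C@@H:1]1[N:8]=[N:3]2>>COB(OC)[C@@H]1C[C:5](C)=[N:9][N:6]=[CH:1]1.[N:8]#[N:3]`

One class holds both reactions shown: taken from left to right as drawn, either one is a retro-Diels-Alder loss of dinitrogen from the bridged adduct of an azine and an alkene or allene.

The single change between the two structures is one group on a ring carbon: the dimethoxyboryl member carries a dimethoxyboryl group where the hydrogen member carries a hydrogen atom. On the left-hand side of each reaction stands one bicyclic molecule. Its bridgeheads are C1, which bears a hydrogen atom, and C5, which bears a methyl group. Three bridges link them: the nitrogen pair N6 and N9, the nitrogen pair N3 and N8, and a chain of two carbons. On the right-hand side stand two molecules: a six-membered ring made of C5, N9, N6, C1 and the two chain carbons, and dinitrogen, made of N3 and N8. In both members, C5-N3 breaks and N8-C1 breaks. C5-N9 rises to a double bond, and C1-N6 rises to a double bond. N6-N9 drops to a single bond, and N3-N8 rises to a triple bond. The dimethoxyboryl group is bonded through boron to the chain carbon attached to C1. On each side of the reaction it therefore sits on the carbon next to C1, an atom whose bonds change.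

Only the medium changes; the reaction energies stay electronic and at B3LYP-D3(BJ)/def2-SVP; a difference of 1.0 kcal/mol or less is too close to call; above that, the lower reaction energy is the more negative or less positive one; either member's reaction energy is a difference between the separate, relaxed molecules of the two sides: right-hand side less left-hand side; the structures of reactants and products were optimised once, in the gas phase, and both media use them.

The reaction energies in the gas phase are -32.3 kcal/mol (the hydrogen member) and -33.8 kcal/mol (the dimethoxyboryl member): the dimethoxyboryl member is lower in reaction energy by 1.5 kcal/mol.

In a conductor-like polarizable continuum model of toluene, -32.4 kcal/mol is computed as the reaction energy of the hydrogen member, -33.8 kcal/mol as that of the dimethoxyboryl member; the two differ by 1.4 kcal/mol, with the dimethoxyboryl member the lower.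

The difference, the dimethoxyboryl member's reaction energy less the hydrogen member's, is what a formal exchange would cost or give: the dimethoxyboryl member's reaction forwards together with the hydrogen member's backwards.

Putting the conductor-like model of toluene in place of the gas phase shifts the hydrogen member's reaction energy by -0.1 kcal/mol and the dimethoxyboryl member's by 0.0 kcal/mol; with its sign, the difference is -1.5 kcal/mol before and -1.4 kcal/mol after the change, 0.1 kcal/mol apart.

In this class, where 416 pairs of 385 reactions are counted, a reaction energy shifts by 1.3 kcal/mol in the median, a difference by 0.2 kcal/mol (sizes only); eight in ten differences change by 0.4 kcal/mol at most; ranking is possible in the gas phase for 191 pairs: in the conductor-like model of toluene the ranking comes out the same in 179, opposite in none, too close to call in 12; this pair is one of the pairs counted for the class.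

In the case of one more pair from this class, carry the difference in the gas phase over unchanged; eight times out of ten the difference in the conductor-like model of toluene lies within 0.4 kcal/mol of that; the ranking is kept in 179 of 191 ranked pairs; single reaction energies are shifted at least twice as much, 1.3 kcal/mol against 0.2 kcal/mol in the median; whether the continuum model is right in itself, these counts do not say.

Carried over unchanged, this pair's difference would be off by 0.1 kcal/mol, within the 0.4 kcal/mol allowed; in the gas phase as in the conductor-like model of toluene, the lower reaction energy belongs to the dimethoxyboryl member.

How often such an estimate holds was counted on some computed cases of the class; for further cases it may hold less often.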